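Look at the reactant with me, `C[CH:1]([C:5]#[C:3]O)[NH2:4]`, and see what sits where. C1 is a saturated carbon that carries a methyl group, the amino nitrogen N4 and the hydrogen H1. Its neighbour C5 is one end of a triple bond, and the other end, C3, carries a hydroxyl group. Now the product, `[H]/[O+]=[C-:3]/[CH:5]=[C:1](/C)[NH2:4]`. What has moved? H1 has. The bond C1-H1 breaks and the bond C5-H1 forms, so the hydrogen steps from one carbon to the adjacent one. In the drawing C1-C5 rises to a double bond, C3-C5 drops from a triple to a single bond, the bond from C3 to oxygen rises to a double bond, and C3 ends with a formal negative charge next to a positively charged oxygen. C1, C5 and H1 make up a three-membered ring at the transition state, while C3 and N4 stand outside it.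

What would you expect from the drawings alone? A forecaster who saw only the structures reasoned that the product is still a carbene, so the step should cost a great deal of energy. It reasoned that the amino group and the hydroxyl group would ease this cost by feeding electron density toward C3. The forecaster thought that the three-centre arrangement and the change at C5 from linear to trigonal should make the barrier a high one. The forecaster concluded that the transition state should be late. It reasoned that C1-H1 would therefore change before C5-H1. The forecaster pictured one continuous motion over one saddle, so the path should run in one stage.

Now follow the path. Two conventions come with it. For the energies, what follows is electronic energy at B3LYP-D3(BJ)/def2-SVP in the gas phase wherever nothing else is named, with each barrier counted from the minimum at the reactant end of the path. For the bonds, by bond order is meant the Wiberg bond order in the IAO basis, by charge the IAO charge.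

Where does H1 stand near the start of the stretch? Watch its distance to each of the two carbons: at 6% of the stretch of the path in which the bonds change the electronic energy at B3LYP-D3(BJ)/def2-SVP in the gas phase is 23.5 kcal/mol above the minimum at the reactant end of the path, with C5-H1 at 1.78 Å (bond order 0.04), C1-H1 at 1.14 Å (0.83).

How high is the top? The saddle point of this hydrogen shift stands for a barrier in electronic energy above the minimum at the reactant end of the path at B3LYP-D3(BJ)/def2-SVP in the gas phase that comes to 47.9 kcal/mol. Single-point energies on the same geometries yield a barrier in electronic energy above the minimum at the reactant end of the path at ωB97M-V/def2-TZVP//B3LYP-D3(BJ)/def2-SVP in the gas phase that comes to 52.0 kcal/mol. On the height, then, the blind forecast of 60.0 kcal/mol for the barrier in electronic energy above the minimum at the reactant end of the path at B3LYP-D3(BJ)/def2-SVP in the gas phase was 12.1 kcal/mol too high.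

And where along the stretch is that top reached? In the calculation the transition state comes at 44% of the stretch of the path in which the bonds change. The blind forecast that the transition state would be late does not hold: judged by how far the bond changes have come, the transition state is central.

Step just past the saddle and look again at H1 between its two carbons: at 51% of the stretch of the path in which the bonds change the electronic energy at B3LYP-D3(BJ)/def2-SVP in the gas phase is 46.7 kcal/mol above the minimum at the reactant end of the path, with C5-H1 at 1.25 Å (bond order 0.54), C1-H1 at 1.53 Å (0.30).

Which of the two bonds to hydrogen changes when? Take the breaking one, for which C1-H1 is half changed at 40% of the stretch of the path in which the bonds change. For the forming one, C5-H1 is half changed at 46% of that stretch. As to the sequence, the blind forecast that C1-H1 would change before C5-H1 along the path has the numbers leaning in its favour: they put C1-H1 ahead, though not by enough on every measure for a firm call.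

One question remains, namely the outline of the whole path from reactant end to product end, and here the forecast that the path would run in one stage holds: the path has a single stage.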